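The question: how high is the barrier of the step `O=[C:4]=[CH2:1].ClC=[C:2]=[O:3]>>O=[C:4]1[CH2:1]/[C:2](=C/Cl)[O:3]1`, and how far does that number differ from one level of theory to another?

In `[CH2:1]=[C:4]=O` the reacting atoms are C1, a methylene end, and C4, the central carbon, which also bears an oxygen. In `[O:3]=[C:2]=CCl` they are C2, again a central carbon, and O3, the oxygen on it; the other neighbour of C2 is a carbon bearing chlorine and one hydrogen. Two bonds form, C1-C2 and C4-O3. C1-C4 drops to a single bond, and C2-O3 drops to a single bond. The product `O=[C:4]1[CH2:1]/[C:2](=C/Cl)[O:3]1` holds a four-membered ring of C1, C2, O3 and C4, with an oxygen doubly bonded to C4 outside the ring and the chlorine-bearing carbon doubly bonded to C2.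

The step drawn here, read from left to right, is a [2+2] cycloaddition of two ketenes to a 4-alkylidene beta-lactone (the diketene type).

The saddle point and the minima on both sides were optimised at B3LYP-D3(BJ)/def2-SVP, and every other level is a single point on those geometries. How high does the saddle point lie at each level? What reaction energy does each level give? How far does each single-point barrier stand from the barrier at the geometry's own level?

Energies are given in electronic energy at B3LYP-D3(BJ)/def2-SVP in the gas phase, unless something else is named, and a barrier is counted from the separated molecules. For the saddle point the calculation gives a barrier in electronic energy above the separated molecules at B3LYP-D3(BJ)/def2-SVP in the gas phase that comes to 14.2 kcal/mol. Next comes a barrier in electronic energy above the separated molecules at M06-2X/6-31G(d)//B3LYP-D3(BJ)/def2-SVP in the gas phase that comes to 14.0 kcal/mol. The third of the levels yields a barrier in electronic energy above the separated molecules at ωB97X-D/6-311+G(d,p)//B3LYP-D3(BJ)/def2-SVP in the gas phase that comes to 15.2 kcal/mol.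

Now the two ends of the step. The minima on the two sides are separated by a reaction energy of -32.7 kcal/mol in electronic energy between the separate, relaxed molecules of the two sides at B3LYP-D3(BJ)/def2-SVP in the gas phase. Next stands a reaction energy of -38.7 kcal/mol in electronic energy between the separate, relaxed molecules of the two sides at M06-2X/6-31G(d)//B3LYP-D3(BJ)/def2-SVP in the gas phase. The third entry is a reaction energy of -31.9 kcal/mol in electronic energy between the separate, relaxed molecules of the two sides at ωB97X-D/6-311+G(d,p)//B3LYP-D3(BJ)/def2-SVP in the gas phase.

Now the shifts of the barrier, in the same order of levels. Going from B3LYP-D3(BJ)/def2-SVP to M06-2X/6-31G(d)//B3LYP-D3(BJ)/def2-SVP, in electronic energy in the gas phase, moves the barrier, counted from the separated molecules, by 0.2 kcal/mol, which counts as about the same. Last, going from B3LYP-D3(BJ)/def2-SVP to ωB97X-D/6-311+G(d,p)//B3LYP-D3(BJ)/def2-SVP, in electronic energy in the gas phase, moves the barrier, counted from the separated molecules, by 1.0 kcal/mol, which counts as about the same.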